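The reacting carbons in `COC(=O)C[N+:10](=[CH2:1])[CH-:8][C:9](C)=[C:4](C)[CH3:7]>>COC(=O)C[N:10]([CH3:1])/[CH:8]=[C:9](/C)[C:4](C)=[CH2:7]` are C1, a methylene end double-bonded to the positively charged N10, and C7, a methyl group on C4 that carries H7. As drawn, from left to right, this step is a [1,6] shift of hydrogen from a methyl group, cis to the dipole on the far carbon of the vinyl group, to the methylene end of a vinyl azomethine ylide, giving an N-methyl-1-aminodiene. Beyond C1, N10 bears two further carbon substituents on the reactant side: the methylene carbon of a side chain ending in a methyl ester, and C8. C8 bears one hydrogen and the formal negative charge, and a single bond joins it to C9. C9 bears a methyl group and is double-bonded to C4, which bears a second methyl group besides C7. The product is neutral, and N10 has three single bonds, to C1, to C8 and to the ester side chain. C1 is now a methyl group on nitrogen. The diene of the product runs from C8 through C9 and C4 to C7, which is now a terminal methylene, and C9 and C4 each bear a methyl group. H7 passes from C7 to C1: the H7-C7 bond breaks, and H7-C1 is the new bond. C7-C4 rises to a double bond, and C9-C8 rises to a double bond. C4-C9 drops to a single bond, and N10-C1 drops to a single bond. By reaction energy is meant the difference between the reactant and the product, each at its lowest located minimum; all energies are electronic energies in the gas phase; the geometries come from B3LYP-D3(BJ)/def2-SVP and stay the same at both levels. This step's reaction energy is -27.8 kcal/mol at M06-2X/def2-TZVP and -29.3 kcal/mol at ωB97M-V/def2-TZVP: the reaction energy shifts by -1.5 kcal/mol. Within the class, over 127 counted steps, the shift has a median of -1.7 kcal/mol, eight of ten from -2.6 kcal/mol to -1.0 kcal/mol; this step, one of those counted, lies inside that span. Given a further step of the class, its reaction energy at M06-2X/def2-TZVP less 1.7 kcal/mol stands for the one at ωB97M-V/def2-TZVP, allowing 0.9 kcal/mol, that span's farthest reach from its median; that margin is on the change of level alone; in this class the margin exceeds half of the median shift (0.9 kcal/mol against 1.7 kcal/mol): eight of ten counted steps shift the same way, by anything from -2.6 kcal/mol to -1.0 kcal/mol, so the rule gives the direction rather than the size. For this step the rule yields -27.8 kcal/mol less 1.7 kcal/mol, that is -29.5 kcal/mol; the calculation at ωB97M-V/def2-TZVP has -29.3 kcal/mol; the difference, 0.2 kcal/mol, is inside the margin; taken over unchanged, the value at M06-2X/def2-TZVP would lie 1.5 kcal/mol from the one at ωB97M-V/def2-TZVP.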